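The bonds to follow in `C[C:2](=[S:6])[O:7][c:4]1cccc(C2CCC2)c1>>C[C:2]([S:6][c:4]1cccc(C2CCC2)c1)=[O:7]` are C4-S6, which forms, and C4-O7, which breaks. As drawn, from left to right, this step is a 1,3 shift of an aryl group from oxygen to sulfur in O-aryl thiono compounds. The aryl ring, with its cyclobutyl group, stays intact and changes partner at C4. C2 is bonded to both O7 and S6 on either side of the arrow; O7-C2 rises to a double bond and C2-S6 drops to a single bond. The drawing settles which bonds change and leaves the energy open. How high is the saddle point between these two structures? Is that height one number, or does it depend on the kind of energy quoted? And from where is it counted?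

To answer, a convention comes first: unless something else is named, barriers are counted from the reactant at its lowest located minimum and given in electronic energy, in the gas phase, at ωB97M-V/def2-TZVP//B3LYP-D3(BJ)/def2-SVP. On that footing the calculation finds a 44.1 kcal/mol barrier at ωB97M-V/def2-TZVP//B3LYP-D3(BJ)/def2-SVP in the gas phase, in electronic energy, above the reactant at its lowest located minimum. Zero-point energy comes in next, with a 42.3 kcal/mol barrier at ωB97M-V/def2-TZVP//B3LYP-D3(BJ)/def2-SVP in the gas phase, in electronic energy with zero-point energy, above the reactant at its lowest located minimum. The move to enthalpy brings a 42.3 kcal/mol barrier at ωB97M-V/def2-TZVP//B3LYP-D3(BJ)/def2-SVP in the gas phase, in enthalpy, above the reactant at its lowest located minimum.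

The free energy of activation is the difference in free energy between the saddle point and the starting minimum, the quantity that stands in the rate of a step. For this rearrangement the calculation places a 42.7 kcal/mol barrier at ωB97M-V/def2-TZVP//B3LYP-D3(BJ)/def2-SVP in the gas phase, in free energy (harmonic, 1 atm), above the reactant at its lowest located minimum. Stated as a shift, the barrier, counted from the reactant at its lowest located minimum, falls by 1.4 kcal/mol when free energy (harmonic, 1 atm) takes the place of electronic energy at B3LYP-D3(BJ)/def2-SVP in the gas phase. The treatment of the low vibrational modes enters with a 42.4 kcal/mol barrier at ωB97M-V/def2-TZVP//B3LYP-D3(BJ)/def2-SVP in the gas phase, in free energy (low modes after Grimme, 1 atm), above the reactant at its lowest located minimum. A change of standard state gives a 42.7 kcal/mol barrier at ωB97M-V/def2-TZVP//B3LYP-D3(BJ)/def2-SVP in the gas phase, in free energy (harmonic, 1 M), above the reactant at its lowest located minimum. With the low modes treated as before, the same change gives a 42.4 kcal/mol barrier at ωB97M-V/def2-TZVP//B3LYP-D3(BJ)/def2-SVP in the gas phase, in free energy (low modes after Grimme, 1 M), above the reactant at its lowest located minimum.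

That leaves the zero of the count. The step starts from a single molecule, so the zero is a minimum of that molecule. The path itself offers a starting point of its own, which comes with a 44.1 kcal/mol barrier at ωB97M-V/def2-TZVP//B3LYP-D3(BJ)/def2-SVP in the gas phase, in electronic energy, above the minimum at the reactant end of the path.

The step ends with a -11.8 kcal/mol reaction energy at ωB97M-V/def2-TZVP//B3LYP-D3(BJ)/def2-SVP in the gas phase, in electronic energy, between the minima at the two ends of the path. The same path has a -10.8 kcal/mol reaction energy at B3LYP-D3(BJ)/def2-SVP in the gas phase, in electronic energy, between the minima at the two ends of the path.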